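Before anything else, read the groups off the drawing: `C[N+:4](C)([O-:6])[CH2:8][CH2:7]C(=O)C(F)(F)F>>C[N:4](C)[OH:6].O=C(C(F)(F)F)[CH:7]=[CH2:8]`. As drawn, from left to right, this step is a Cope elimination. On the left stands one molecule, `C[N+:4](C)([O-:6])[CH2:8][CH2:7]C(=O)C(F)(F)F`, an amine oxide. N4 carries two methyl groups, O6 and the methylene carbon C8. N4 bears a formal plus charge and O6 a formal minus charge. C8 is joined to C7, a second methylene carbon. C7 holds H7, one further hydrogen and the ketone carbonyl, and the other side of that carbonyl carries a trifluoromethyl group. On the right stand two separate molecules, each with no formal charge. `C[N:4](C)[OH:6]` is a hydroxylamine with two methyl groups on N4 and the former H7 on O6. `[CH2:8]=[CH:7]C(=O)C(F)(F)F` is a vinyl ketone: C7 and C8 are the two alkene carbons, the carbonyl is attached to C7, and C8 is a methylene end. H7 passes from C7 to O6: H7-C7 breaks and H7-O6 forms. C8-N4 breaks too, and this cut parts the one molecule into two. C7-C8 rises to a double bond. The energies are electronic, in the gas phase; the geometries come from B3LYP-D3(BJ)/def2-SVP and stay the same at both levels; reaction energies are differences between the separate, relaxed molecules of the two sides. For this step the calculation gives a reaction energy of 5.1 kcal/mol at B3LYP/def2-SVP and of 13.4 kcal/mol at B3LYP-D3(BJ)/def2-SVP: the reaction energy shifts by +8.3 kcal/mol. Among the 61 steps counted for this class, the median shift is +8.2 kcal/mol, with eight of ten between +6.5 kcal/mol and +10.3 kcal/mol; this step, one of those counted, lies inside that span. As to a further step of the class, the estimate of the reaction energy at B3LYP-D3(BJ)/def2-SVP is the value at B3LYP/def2-SVP plus 8.2 kcal/mol, with a margin of 2.1 kcal/mol, as far as that span reaches from the median; the margin is on the shift between the two levels alone, not on how accurate either level is. Worked on this step, 5.1 kcal/mol plus 8.2 kcal/mol makes 13.3 kcal/mol; at B3LYP-D3(BJ)/def2-SVP the calculation gives 13.4 kcal/mol, 0.1 kcal/mol away, inside the margin.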